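The question: which bonds change in the step `C/[CH:2]=[C:9](C)/[C:6](N)=[CH:4]\N>>C[CH:2]1[CH:4](N)[C:6](N)=[C:9]1C`, and what barrier does it carry? An amino group sits on C4 and another on its neighbour C6, a methyl group sits on C2 and another on its neighbour C9, and C2 and C4 each carry one hydrogen as well. A carbon-carbon bond forms, a carbon-carbon single bond becomes a double bond and two carbon-carbon double bonds become single bonds: this step and the other members of its class, steps that start from one molecule, taken from a public data set and computed anew, share this pattern of bonds. Membership goes by the changing bonds and by which of them share an atom, not by what else the molecule bears; the largest member has 10 non-hydrogen atoms. The reactant is a conjugated diene: the carbons C2, C9, C6 and C4 run in one open chain, with double bonds at C9-C2 and C6-C4 joined through the single bond C6-C9. C2 and C4 are the ends of the chain, and C9 and C6 are its inner atoms. C2 and C9 form the methyl-bearing pair, C4 and C6 the amino-bearing pair, and the new bond joins the end of one pair to the end of the other. C4-C2 forms between the two chain ends. C6-C4 drops to a single bond, C9-C2 drops to a single bond, and C6-C9 rises to a double bond. The product is a cyclobutene whose four-membered ring is new: C2 and C4 are now saturated ring carbons, C2 bearing a methyl group and a hydrogen, C4 an amino group and a hydrogen, and the ring double bond carries methyl on C9 and amino on C6. Both barriers are electronic energies in the gas phase, counted from the minimum at the reactant end of the path, on geometries from B3LYP-D3(BJ)/def2-SVP. Between B3LYP/def2-SVP and B3LYP-D3(BJ)/def2-SVP this step's barrier moves by -0.6 kcal/mol: from 38.5 kcal/mol to 37.9 kcal/mol. Its class, 388 steps computed alike, has a median of -0.5 kcal/mol for that change, with eight of ten from -1.2 kcal/mol to +0.1 kcal/mol: this step lies inside that span. The class's median move is small, -0.5 kcal/mol, so it is the allowance that counts; the barrier at B3LYP-D3(BJ)/def2-SVP of a next step computed alike is estimated by its barrier at B3LYP/def2-SVP with the class's median added, give or take 0.7 kcal/mol: eight of ten or more of the counted steps lay inside. Left as it stands, this step's 38.5 kcal/mol at B3LYP/def2-SVP lies 0.6 kcal/mol from its barrier at B3LYP-D3(BJ)/def2-SVP; once the median is added the distance is 0.1 kcal/mol (the sum: 38.0 kcal/mol): within the allowance. The 388 steps counted include this step.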